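`C/[N:5]=[CH:6]/[CH:4]=[C:9](/C)[O:7][C:3](C)=O>>C[N:5](/[CH:6]=[CH:4]\[C:9](C)=[O:7])[C:3](C)=O`

`CC[C:6](/[CH:4]=[C:9](/C)[O:7][C:3](C)=O)=[N:5]\C>>CC/[C:6](=[CH:4]/[C:9](C)=[O:7])[N:5](C)[C:3](C)=O`

Taken from left to right as drawn, the one reaction is a 1,5-shift of an acyl group from oxygen to nitrogen and so is the other.

The hydrogen member and the ethyl member share the same reacting atoms, N5, C6, C4, C9, O7 and C3, and the same changes in the bonds between them. On the left-hand side of each stands an open chain: an imine with a methyl group on N5, whose carbon C6 is joined to C4 of an enol acetate. C9 of that unit bears a methyl group and O7, and O7 bears the acetyl carbon C3. On the right-hand side of each stands an open chain with an amide at N5, which now bears that acetyl carbon, and a ketone at C9. N5-C3 forms and O7-C3 breaks. N5-C6 drops to a single bond, C6-C4 rises to a double bond, C4-C9 drops to a single bond and C9-O7 rises to a double bond. The one group that differs is the substituent on C6: a hydrogen atom in the hydrogen member, an ethyl group in the ethyl member. On each side of each reaction that group stands on C6, an atom of both N5-C6 and C6-C4, and next to N5, the nitrogen of the new bond.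

Either member's reaction energy is a difference between the reactant and the product, each at its lowest located minimum: right-hand side less left-hand side; the structures of reactants and products were optimised once, at B3LYP-D3(BJ)/def2-SVP, and their harmonic frequencies come from that level too; only the kind of energy changes; level and medium stay B3LYP-D3(BJ)/def2-SVP and the gas phase; lower means further towards the negative; at 1.0 kcal/mol or less apart, two reaction energies are too close to call; the conditions behind a free energy are an ideal gas at 1 atm for each molecule, and 298.15 K.

In electronic energy, -9.5 kcal/mol is computed as the reaction energy of the hydrogen member, -12.3 kcal/mol as that of the ethyl member: the ethyl member is lower in reaction energy by 2.8 kcal/mol.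

In free energy the reaction energy of the hydrogen member is -8.3 kcal/mol and that of the ethyl member -11.0 kcal/mol; the ethyl member's reaction energy is the lower of the two, by 2.7 kcal/mol.

Subtracting the hydrogen member's reaction energy from the ethyl member's gives the energy of a formal exchange: the ethyl member's reaction forwards, the hydrogen member's backwards.

From electronic energy to free energy, +1.2 kcal/mol is the shift of the hydrogen member's reaction energy and +1.3 kcal/mol that of the ethyl member's; with its sign, the difference is -2.8 kcal/mol before and -2.7 kcal/mol after the change, 0.1 kcal/mol apart.

From 147 reactions of this class 168 pairs were formed and counted: this change of the kind of energy shifts a reaction energy by 1.5 kcal/mol and the difference within a pair by 0.6 kcal/mol, median sizes; in eight pairs out of ten the difference changes by at most 1.1 kcal/mol; a lower member can be named in electronic energy in 107 pairs: in free energy the same member is lower in 98, the other in none, and the call is too close in 9; that count includes this pair.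

For a pair of the class that was not counted, the difference in free energy can be put equal to the one in electronic energy, a rule that is off by 1.1 kcal/mol or less eight times out of ten; the ranking is kept in 98 of 107 ranked pairs; one reaction energy alone shifts by 1.5 kcal/mol in the median, at least double the 0.6 kcal/mol of a difference; what is measured is the change of the kind of energy, not the error of the harmonic treatment.

This pair: a change of 0.1 kcal/mol in the difference, within the 1.1 kcal/mol that covers eight pairs in ten; the ethyl member stays the lower member, in electronic energy and in free energy.

How often such an estimate holds was counted on some computed cases of the class; for further cases it may hold less often.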